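`C[O:8][C@@:3]1(C[N+](=O)[O-])[N:9]=[N:1]1`

C3-N9 and C3-N1 are the bonds at stake in `C[O:8][C@@:3]1(C[N+](=O)[O-])[N:9]=[N:1]1>>C[O:8][C:3]C[N+](=O)[O-].[N:9]#[N:1]`. As drawn, from left to right, this step is a loss of dinitrogen from a diazirine to a carbene. The reactant is a three-membered ring of C3, N9 and N1, with N9-N1 drawn as a double bond. C3 is the one carbon of the ring, and it carries two groups outside the ring: a methoxy group, bound through O8, and a methylene carbon that bears a nitro group, with a formal plus on its nitrogen and a formal minus on one of its oxygens. C3-N9 breaks and C3-N1 breaks; no new bond forms between any two atoms. N9-N1 is drawn as a triple bond in the dinitrogen product. The other product is the carbene, in which C3 has two neighbours, O8 and the methylene carbon, and no charge as drawn. The level is B3LYP-D3(BJ)/def2-SVP throughout, and the kind of energy is electronic; the geometries are those optimised in the gas phase, and a solvent model enters by single-point energies on them; barriers are heights above the reactant at its lowest located minimum. This step's barrier is 25.9 kcal/mol in a conductor-like polarizable continuum model of acetonitrile and 26.3 kcal/mol in the SMD (solvation model based on density) continuum model of acetonitrile: the change of model shifts the barrier by +0.4 kcal/mol. Across the 105 steps counted in this class, the shift of the barrier has +0.6 kcal/mol as its median and +0.1 kcal/mol to +1.0 kcal/mol as the span of eight in ten; this step, itself counted, lies within that span. Should a further step of the class come up, the barrier in the conductor-like model of acetonitrile plus 0.6 kcal/mol serves as the estimate of the one in the SMD model of acetonitrile, the margin being 0.5 kcal/mol, the farthest that the span runs from its median; no error of a continuum model is in that margin, only the spread of the shift; the margin of this class is larger than half of its median shift (0.5 kcal/mol against 0.6 kcal/mol): in eight of ten counted steps the barrier shifts the same way, by +0.1 kcal/mol at one end and +1.0 kcal/mol at the other. On the present step 25.9 kcal/mol plus 0.6 kcal/mol comes out at 26.5 kcal/mol; in the SMD model of acetonitrile the calculation finds 26.3 kcal/mol; the gap, 0.2 kcal/mol, lies inside the margin; without the 0.6 kcal/mol of the rule the gap is 0.4 kcal/mol.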